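`C[C:5]#[N+:2][N-:10][C:4](C(F)(F)F)=[C:3](C)[CH3:7]`

H7-C5 has to be made and H7-C7 has to be broken in `C[C:5]#[N+:2][N-:10][C:4](C(F)(F)F)=[C:3](C)[CH3:7]>>C/[CH:5]=[N:2]/[N:10]=[C:4](/C(F)(F)F)[C:3](C)=[CH2:7]`. As drawn, from left to right, this step is a [1,6] shift of hydrogen from a methyl group, cis to the dipole on the far carbon of the vinyl group, to the nitrile carbon of an N-vinyl nitrile imine, giving an azine. This shift is one of two rival steps of this nitrile imine, and this calculation does not show it to beat the other, ring closure to a 4H-pyrazole.

The left side is the nitrile imine `C[C:5]#[N+:2][N-:10][C:4](=[C:3](C)[CH3:7])C(F)(F)F`, drawn with a positive charge on N2 and a negative charge on N10. C5 carries a methyl group and a triple bond to N2. C4, bonded to N10, carries a trifluoromethyl group and a double bond to C3. C3 carries two methyl groups, and C7 is the carbon of one of them. The right side is the azine `[CH2:7]=[C:3](C)/[C:4](=[N:10]\[N:2]=[CH:5]\C)C(F)(F)F`, drawn with no formal charges. H7 passes from C7 to C5: H7-C5 is the one new bond on this side, and H7-C7 is the one bond gone. C5 now carries its methyl group, the former H7 and a double bond to N2. C4-N10 rises to a double bond, and C3-C4 drops to a single bond. C7-C3 rises to a double bond, and C7 becomes a methylene end with two hydrogens. C3 is left with one methyl group beside that methylene end.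

Reaction energies are differences between the reactant and the product, each at its lowest located minimum; the geometries come from B3LYP-D3(BJ)/def2-SVP and stay the same at both levels; the energies are electronic, in the gas phase. This step's reaction energy reads -21.3 kcal/mol at M06-2X/def2-TZVP and -24.9 kcal/mol at ωB97M-V/def2-TZVP: the reaction energy shifts by -3.6 kcal/mol. Among the 99 steps counted for this class, the same change of level shifts the reaction energy by -3.7 kcal/mol in the median, by -5.1 kcal/mol to -2.9 kcal/mol in eight of ten; among those counted, this step lies inside that span. For a further step of this class, the reaction energy at ωB97M-V/def2-TZVP is estimated as the one at M06-2X/def2-TZVP less 3.7 kcal/mol, allowing 1.4 kcal/mol (how far that span reaches from its median); the margin tells how well the one level can stand in for the other in this class, not how accurate either is. For this step the rule yields -21.3 kcal/mol less 3.7 kcal/mol, that is -25.0 kcal/mol, where ωB97M-V/def2-TZVP gives -24.9 kcal/mol, a gap of 0.1 kcal/mol, inside the margin; the rule aside, 3.6 kcal/mol separates the value at M06-2X/def2-TZVP from the value at ωB97M-V/def2-TZVP.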